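`N#C[C:4]#[N+:9][O-:6].CC[C:7]#[C:8]C(=O)OC`

Student: If a paper quotes one barrier for this cycloaddition, how far does that number depend on the level it was taken at?

Tutor: Start with the bonds. C4-C8 forms and O6-C7 forms; these are the two new bonds, and nothing breaks outright. One reactant is `N#C[C:4]#[N+:9][O-:6]`, where C4 carries a cyano group and is joined through N9 to the negatively charged O6. The other is `CC[C:7]#[C:8]C(=O)OC`, an alkyne in which C7 bears the ethyl group and C8 the methyl ester. C4 goes to C8 and O6 goes to C7, so a ring closes, and the product is `CC[c:7]1[o:6][n:9][c:4](C#N)[c:8]1C(=O)OC`. At the saddle point the reacting atoms C4, N9, O6, C7 and C8 form a ring of five atoms. The saddle point and the minima on both sides were optimised at B3LYP-D3(BJ)/def2-SVP; every other level named below is a single point on those structures.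

Two questions are open. What does going from the geometry's own level to each other level do to the barrier? And how high is the barrier at each of them?

A convention comes before any energy: what follows is electronic energy at B3LYP-D3(BJ)/def2-SVP in the gas phase wherever nothing else is named, with each barrier counted from the separated molecules.

Now the shifts, one level after another. To begin with the two levels that share a functional name, set against B3LYP-D3(BJ)/def2-SVP, M06-2X/6-31G(d)//B3LYP-D3(BJ)/def2-SVP raises the barrier, counted from the separated molecules, by 2.6 kcal/mol, both in electronic energy in the gas phase. With the other basis set, set against B3LYP-D3(BJ)/def2-SVP, M06-2X/6-311+G(d,p)//B3LYP-D3(BJ)/def2-SVP raises the barrier, counted from the separated molecules, by 4.5 kcal/mol, both in electronic energy in the gas phase. Next in the list, set against B3LYP-D3(BJ)/def2-SVP, PBE0-D3(BJ)/def2-TZVP//B3LYP-D3(BJ)/def2-SVP raises the barrier, counted from the separated molecules, by 2.2 kcal/mol, both in electronic energy in the gas phase. Then comes the last pair, where set against B3LYP-D3(BJ)/def2-SVP, ωB97X-D/6-311+G(d,p)//B3LYP-D3(BJ)/def2-SVP raises the barrier, counted from the separated molecules, by 4.7 kcal/mol, both in electronic energy in the gas phase. Finally, set against B3LYP-D3(BJ)/def2-SVP, ωB97X-D/def2-TZVP//B3LYP-D3(BJ)/def2-SVP raises the barrier, counted from the separated molecules, by 6.1 kcal/mol, both in electronic energy in the gas phase.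

Then the barriers themselves. For the geometry's own level the computed result is a barrier of 9.0 kcal/mol in electronic energy above the separated molecules at B3LYP-D3(BJ)/def2-SVP in the gas phase. The single points come in the same order as the shifts. The calculation finds a barrier of 11.6 kcal/mol in electronic energy above the separated molecules at M06-2X/6-31G(d)//B3LYP-D3(BJ)/def2-SVP in the gas phase. Beside it stands a barrier of 13.5 kcal/mol in electronic energy above the separated molecules at M06-2X/6-311+G(d,p)//B3LYP-D3(BJ)/def2-SVP in the gas phase. The next single point yields a barrier of 11.3 kcal/mol in electronic energy above the separated molecules at PBE0-D3(BJ)/def2-TZVP//B3LYP-D3(BJ)/def2-SVP in the gas phase. The remaining pair opens with a barrier of 13.7 kcal/mol in electronic energy above the separated molecules at ωB97X-D/6-311+G(d,p)//B3LYP-D3(BJ)/def2-SVP in the gas phase. It closes with a barrier of 15.1 kcal/mol in electronic energy above the separated molecules at ωB97X-D/def2-TZVP//B3LYP-D3(BJ)/def2-SVP in the gas phase.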